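`C[S@@:2](=O)[O:7][CH2:8][C:9](C(=O)C(F)(F)F)=[CH2:4]`

The sulfur atom S2 carries a methyl group and an oxo oxygen, and it is tied through O7 to the methylene carbon C8. C8 sits on C9, which bears a carbonyl group with a trifluoromethyl group on it, and C9 is doubly bonded to the terminal methylene carbon C4. The reaction as drawn is `C[S@@:2](=O)[O:7][CH2:8][C:9](C(=O)C(F)(F)F)=[CH2:4]>>C[S@:2](=O)([CH2:4][C:9](C(=O)C(F)(F)F)=[CH2:8])=[O:7]`.

The step drawn here, read from left to right, is a [2,3] rearrangement of an allyl sulfinate to an allyl sulfone.

The drawing demands that C4-S2 forms and that C8-O7 breaks. C9-C8 rises to a double bond, C4-C9 drops to a single bond, and O7-S2 rises to a double bond. The five atoms S2, O7, C8, C9 and C4 make up the ring of the transition state.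

Two questions are open. How high is the saddle point between these two structures, and how does the number change with the kind of energy quoted? And where does the step end?

Unless something else is named, an energy here is an electronic energy at ωB97M-V/def2-TZVP on geometries from B3LYP-D3(BJ)/def2-SVP in the gas phase, and a barrier is counted from the reactant at its lowest located minimum. The comparison starts from a barrier of 26.1 kcal/mol in electronic energy above the reactant at its lowest located minimum at ωB97M-V/def2-TZVP//B3LYP-D3(BJ)/def2-SVP in the gas phase. The first correction brings a barrier of 25.6 kcal/mol in electronic energy with zero-point energy above the reactant at its lowest located minimum at ωB97M-V/def2-TZVP//B3LYP-D3(BJ)/def2-SVP in the gas phase. The next rung of the ladder holds a barrier of 25.1 kcal/mol in enthalpy above the reactant at its lowest located minimum at ωB97M-V/def2-TZVP//B3LYP-D3(BJ)/def2-SVP in the gas phase.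

The free energy of activation is the difference in Gibbs free energy between the transition state and the reactant, at a stated temperature and standard state.

For this step the calculation yields a barrier of 26.6 kcal/mol in free energy (harmonic, 1 atm) above the reactant at its lowest located minimum at ωB97M-V/def2-TZVP//B3LYP-D3(BJ)/def2-SVP in the gas phase. Going from electronic energy to free energy (harmonic, 1 atm) at B3LYP-D3(BJ)/def2-SVP in the gas phase moves the barrier, counted from the reactant at its lowest located minimum, by 0.5 kcal/mol, which counts as about the same. The treatment of the low modes is the next choice, and it gives a barrier of 26.2 kcal/mol in free energy (low modes after Grimme, 1 atm) above the reactant at its lowest located minimum at ωB97M-V/def2-TZVP//B3LYP-D3(BJ)/def2-SVP in the gas phase. Going from electronic energy to free energy (low modes after Grimme, 1 atm) at B3LYP-D3(BJ)/def2-SVP in the gas phase moves the barrier, counted from the reactant at its lowest located minimum, by 0.1 kcal/mol, which counts as about the same.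

The final setting is the standard state, and it brings a barrier of 26.6 kcal/mol in free energy (harmonic, 1 M) above the reactant at its lowest located minimum at ωB97M-V/def2-TZVP//B3LYP-D3(BJ)/def2-SVP in the gas phase. Its counterpart is a barrier of 26.2 kcal/mol in free energy (low modes after Grimme, 1 M) above the reactant at its lowest located minimum at ωB97M-V/def2-TZVP//B3LYP-D3(BJ)/def2-SVP in the gas phase.

The step ends with a reaction energy in electronic energy between the minima at the two ends of the path at B3LYP-D3(BJ)/def2-SVP in the gas phase that comes to 4.0 kcal/mol. The path closes with a reaction energy in electronic energy between the minima at the two ends of the path at ωB97M-V/def2-TZVP//B3LYP-D3(BJ)/def2-SVP in the gas phase that comes to -10.0 kcal/mol.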